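`CC[C:3]#[N+:7][CH2-:5].FC(F)[C:1]1=[CH:9]CCC1`

Notes to self, starting from the drawing. C3 carries an ethyl group and is triply bonded to N7, which has the formal plus charge. C5 sits on N7 as a methylene end with the formal minus charge. In the other molecule, C1 carries the difluoromethyl group and is double bonded to C9, which has one hydrogen; both are ring carbons of a cyclopentene.

The whole step: `CC[C:3]#[N+:7][CH2-:5].FC(F)[C:1]1=[CH:9]CCC1>>CC[C:3]1=[N:7][CH2:5][C@H:9]2CCC[C@@:1]12C(F)F`

As drawn, from left to right, this step is a 1,3-dipolar cycloaddition of a nitrile ylide to an alkene.

Two bonds form: C3-C1 and C5-C9. C1-C9 drops to a single bond, and C3-N7 drops from a triple to a double bond. The product has a new five-membered ring of C3, N7, C5, C9 and C1, fused to the old one, and C1 becomes a quaternary centre.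

What would one expect from these structures? The forecaster reasoned that this dipole was high in energy and strongly nucleophilic, with a small gap between its frontier orbitals. It should add to the alkene with ease. The forecaster expected the difluoromethyl group to help by lowering the alkene's empty orbital. The forecaster expected the trisubstituted alkene and the quaternary centre at C1 to cost some barrier height. For the overall energy, the forecaster reasoned that two strong carbon-carbon bonds and a carbon-nitrogen double bond would replace the alkene pi bond and the dipole's weak pi system. It expected the step to release energy, with the fused bicycle taking back part of the gain.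

For the energies, here the level is ωB97M-V/def2-TZVP//B3LYP-D3(BJ)/def2-SVP in the gas phase, energies are told in electronic energy and a barrier is measured from the separated molecules, save where something else is named. The calculation finds a barrier of 3.7 kcal/mol at ωB97M-V/def2-TZVP//B3LYP-D3(BJ)/def2-SVP in the gas phase, in electronic energy, above the separated molecules. On the barrier, the blind forecast of 12.0 kcal/mol for the barrier in electronic energy above the separated molecules at ωB97M-V/def2-TZVP//B3LYP-D3(BJ)/def2-SVP in the gas phase lies 8.3 kcal/mol over the calculated value.

Now up the ladder of energy kinds. Zero-point energy brings a barrier of 4.7 kcal/mol at ωB97M-V/def2-TZVP//B3LYP-D3(BJ)/def2-SVP in the gas phase, in electronic energy with zero-point energy, above the separated molecules. Enthalpy gives a barrier of 4.3 kcal/mol at ωB97M-V/def2-TZVP//B3LYP-D3(BJ)/def2-SVP in the gas phase, in enthalpy, above the separated molecules. Free energy comes to a barrier of 17.6 kcal/mol at ωB97M-V/def2-TZVP//B3LYP-D3(BJ)/def2-SVP in the gas phase, in free energy (harmonic, 1 atm), above the separated molecules. At B3LYP-D3(BJ)/def2-SVP in the gas phase, free energy (harmonic, 1 atm) in place of electronic energy raises the barrier, counted from the separated molecules, by 13.9 kcal/mol. Treating the low modes after Grimme gives a barrier of 18.3 kcal/mol at ωB97M-V/def2-TZVP//B3LYP-D3(BJ)/def2-SVP in the gas phase, in free energy (low modes after Grimme, 1 atm), above the separated molecules.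

The standard state of a free energy for dissolved species is the fixed reference concentration at which every species is counted, in place of a fixed gas pressure. On that footing the harmonic free energy comes to a barrier of 15.7 kcal/mol at ωB97M-V/def2-TZVP//B3LYP-D3(BJ)/def2-SVP in the gas phase, in free energy (harmonic, 1 M), above the separated molecules. The low-mode treatment after Grimme comes to a barrier of 16.4 kcal/mol at ωB97M-V/def2-TZVP//B3LYP-D3(BJ)/def2-SVP in the gas phase, in free energy (low modes after Grimme, 1 M), above the separated molecules.

Now where the step leads. The path has a -73.9 kcal/mol reaction energy at ωB97M-V/def2-TZVP//B3LYP-D3(BJ)/def2-SVP in the gas phase, in electronic energy, between the minima at the two ends of the path. The lighter calculation has a -66.3 kcal/mol reaction energy at B3LYP-D3(BJ)/def2-SVP in the gas phase, in electronic energy, between the minima at the two ends of the path. The step also shows a -79.6 kcal/mol reaction energy at ωB97M-V/def2-TZVP//B3LYP-D3(BJ)/def2-SVP in the gas phase, in electronic energy, between the separate, relaxed molecules of the two sides. The blind forecast of -58.0 kcal/mol for the reaction energy in electronic energy between the separate, relaxed molecules of the two sides at ωB97M-V/def2-TZVP//B3LYP-D3(BJ)/def2-SVP in the gas phase lies 21.6 kcal/mol over the calculated value.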